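What has to happen to the bonds when `C[C:7][Cl:3].C[SiH:4](C)c1cccc(C(F)(F)F)c1>>C[C@@H:7]([Cl:3])[Si:4](C)(C)c1cccc(C(F)(F)F)c1` is read from left to right?

Two bonds have to be made, C7-Si4 and C7-H4, and one has to be broken, Si4-H4. As drawn, from left to right, this step is an insertion of a singlet carbene into the Si-H bond of a hydrosilane.

Take the left side one molecule at a time. The carbene is `C[C:7][Cl:3]`, a two-carbon molecule: C7 is drawn with two bonds and no hydrogen, and the chlorine Cl3 and a methyl group are its substituents. Its partner is the hydrosilane `C[SiH:4](C)c1cccc(C(F)(F)F)c1`. Si4 carries H4, two methyl groups and a benzene ring, and that ring has a trifluoromethyl group meta to the silicon.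

The right side holds one molecule, `C[C@@H:7]([Cl:3])[Si:4](C)(C)c1cccc(C(F)(F)F)c1`. The three bonds that change link just three atoms, C7, Si4 and H4. C7 goes from two bonds to four. Its four substituents are all different, so C7 is a stereocentre, and the drawing gives it one definite configuration; neither molecule on the left has a stereocentre. Si4 has four bonds on both sides of the arrow, with C7 in the place of H4. H4 has one bond on each side, to silicon on the left and to carbon on the right. No atom carries a formal charge on either side.

A single level serves throughout, B3LYP-D3(BJ)/def2-SVP in the gas phase, for geometries and harmonic frequencies too; a reaction energy here is the product side's energy less the reactant side's, taken between the separate, relaxed molecules of the two sides; in this class two molecules become one; 298.15 K, every species an ideal gas at 1 atm. In electronic energy the reaction energy is -95.6 kcal/mol, in free energy -77.3 kcal/mol: this step's correction comes to +18.3 kcal/mol. By itself the entropy term is +13.3 kcal/mol: of two molecules' translation and rotation only one molecule's is left in the product; the rest of the correction, +5.0 kcal/mol, is zero-point energy and thermal enthalpy. Over 22,021 computed steps of every class in which two molecules become one (up to 28 non-hydrogen atoms), the corrections have their median at +18.1 kcal/mol; +16.1 kcal/mol to +19.7 kcal/mol holds four in five; for a step whose class is not counted, that gives: electronic reaction energy plus 18.1 kcal/mol, margin 2.0 kcal/mol. That margin comes from the classes counted, most of them cycloadditions, and does not hold for every class: many steps that join two molecules add only about 15 kcal/mol. Within the class, over 39 counted steps, the correction has its median at +16.8 kcal/mol; +15.1 kcal/mol to +18.3 kcal/mol holds four of five; this step's own correction lies at the upper end of that range. The class's rule gives a further step's reaction energy in free energy as its electronic reaction energy plus 16.8 kcal/mol, give or take 1.7 kcal/mol (how far that range reaches from its median); both margins are on the correction between the two kinds of energy, neither on the level's own error. On this step, by the count of molecules alone, -95.6 kcal/mol plus 18.1 kcal/mol gives -77.5 kcal/mol, 0.2 kcal/mol from the computed -77.3 kcal/mol: inside the count's margin of 2.0 kcal/mol. Worked with the class's median, -95.6 kcal/mol plus 16.8 kcal/mol comes to -78.8 kcal/mol, 1.5 kcal/mol from the computed -77.3 kcal/mol, inside the class's margin of 1.7 kcal/mol; here the coarser rule comes nearer.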